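`n12C[C@@H](COc2nc(c1)[N+:6]([O-:1])=O)OCc1ccc(c(c1)[O-])OC(F)(F)F.[CH2:4]([Br:8])c1ccc(F)cc1`

The bonds at issue are O1-C4 and C4-Br8, and the labels belong to the reaction as drawn: `n12C[C@@H](COc2nc(c1)[N+:6]([O-:1])=O)OCc1ccc(c(c1)[O-])OC(F)(F)F.[CH2:4]([Br:8])c1ccc(F)cc1>>O(Cc1cc(c(OC(F)(F)F)cc1)[O-])[C@@H]1COc2n(C1)cc(n2)[N+:6](=O)[O:1][CH2:4]c1ccc(F)cc1.[Br-:8]`. O1-C4 forms and C4-Br8 breaks. The change drawn is a substitution of halide by an anion.

The substrate is built on a five-membered ring fused to a six-membered ring. N6 is the nitrogen of a nitro group on that fused system and bears a formal plus charge; O1 is one of its two oxygens and bears a formal minus charge. A second formal minus charge stands on a phenolate oxygen in the side chain, on a benzene ring that also carries a trifluoromethoxy group. The reaction as drawn concerns O1 alone, and this case offers no comparison with the phenolate oxygen. In the fluorobenzyl bromide, C4 is a methylene carbon bonded to Br8 and to a benzene ring with fluorine para to it. In the product, O1 is bonded to both N6 and C4, and Br8 appears as bromide.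

What lengths do the two bonds have at the saddle point, and does O1 stand opposite Br8 across C4? For scale, the computation finds C4-Br8 measuring 1.98 Å at the path's start and an O1-C4 distance of 1.46 Å in the path's last minimum. The computed saddle point shows an O1-C4 separation of 1.74 Å and C4-Br8 at 2.82 Å at the saddle, with an angle O1-C4-Br8 of 164° at the transition state.

In what follows, GFN2-xTB yielded both the charges and the Wiberg bond orders. How much bonding do the two bonds carry in this structure? The computed values are an O1-C4 bond order of 0.62 at the saddle and a C4-Br8 bond order of 0.14. And what of N6-O1, drawn as a single bond on both sides of the reaction? Its computed value is an N6-O1 bond order of 1.15.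

Which partner supplies electrons to the other? Between these two molecules, the substrate has given up charge at the saddle point, and the fluorobenzyl bromide has taken up charge at the transition state.

How high is the step? For the energy, counting starts at the complex of the two partners, with gas-phase electronic energy, where nothing else is named. The neural network potential OrbMol v2 produced both energies and geometries. This step has a 58.2 kcal/mol barrier. The path began from one initial conformer. The potential stands in for ωB97M-V with def2-TZVPD.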